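The one bond that has to be made in `C1(C)(CCC[C@@]2(COC(C)=O)[C@H]3[C@@H]1[C@@H]2CC(=O)[C:2]3=[CH2:8])C.C1C[CH:5]CCC1>>C1C[C@@]2([C@@H]3[C@H](C(C)(C1)C)[C@H]2[C:2](C(C3)=O)[CH2:8][CH:5]1CCCCC1)COC(C)=O` is C8-C5, and the drawn structures show none that breaks outright; C8-C2 falls to a single bond. The drawing shows an addition of a carbon radical to the methylene end of an alkene that bears a carbonyl group. What sits on the reacting atoms can be read off the drawing. C8 carries two hydrogens and is otherwise bonded only to C2. C2 is a ring atom of the substrate, joined to C8, to the carbonyl carbon of the ketone and to a ring methine carbon. C5 is the radical carbon of the cyclohexyl radical, a six-membered ring, and it carries one hydrogen. In the product, C5 and C8 are bonded and the unpaired electron is drawn on C2, next to the ketone carbonyl.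

Three questions remain open. How close do C8 and C5 stand at the saddle point? How much does the alkene bond differ between the reactant, the transition state and the product? And what are the energies of the step, both the barrier and the product's position?

The two carbons C8 and C5 are unbonded in the reactants. The transition state has a C8-C5 length of 2.36 Å in the transition state, and the product has C8-C5 at 1.54 Å at the path's end. The alkene bond shows C8-C2 measuring 1.33 Å at the start of the path, a C8-C2 distance of 1.35 Å in the transition state and a C8-C2 distance of 1.49 Å at the path's product end.

For the energies, barriers start from the two partners' complex, as gas-phase free energy (298 K and 1 atm, low modes after Grimme). A neural network potential named OrbMol v2 provided structures and energies. The step has a 6.5 kcal/mol barrier. It comes out with a -26.3 kcal/mol reaction energy, between the path's two minima. The barrier starts from a single arrangement and conformer of the partners, and a lower one is not ruled out. The potential was fitted to ωB97M-V/def2-TZVPD.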